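`Cc1ccc([C:5]([C:2](C)=[C:9](C)[CH3:3])=[O:6])cc1`

H3-O6 has to form and H3-C3 has to break in `Cc1ccc([C:5]([C:2](C)=[C:9](C)[CH3:3])=[O:6])cc1>>Cc1ccc(/[C:5](=[C:2](\C)[C:9](C)=[CH2:3])[OH:6])cc1`. I read the labels one by one. C3 is a methyl carbon on C9. C9 is doubly bonded to C2. C2 is joined to C5, the carbonyl carbon, and C5 carries O6 and the aryl ring. H3 therefore travels from C3 to O6, and the chain between them runs C3, C9, C2, C5, O6. Now the rest of the drawing. C3-C9 rises to a double bond. C9-C2 drops to a single bond. C2-C5 rises to a double bond. C5-O6 drops to a single bond. The enone `CC(C)=C(C)C(=O)c1ccc(C)cc1` becomes the dienol `C=C(C)/C(C)=C(\O)c1ccc(C)cc1`.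

The step drawn here, read from left to right, is a [1,5] sigmatropic shift of hydrogen from a methyl group, cis to the carbonyl group, to the oxygen of an enone or enal, giving a dienol.

I write down what is still open. How high is the barrier of this one saddle point? From which minimum do I count it? What happens to the number when I change the method on the same geometries? What happens when a continuum surrounds the molecule?

I fix the convention now: unless the sentence names something else, read every energy as electronic energy at ωB97M-V/def2-TZVP on geometries from B3LYP-D3(BJ)/def2-SVP in the gas phase and every barrier as measured from the reactant at its lowest located minimum. The calculation finds a barrier of 32.7 kcal/mol above the reactant at its lowest located minimum, in electronic energy at ωB97M-V/def2-TZVP//B3LYP-D3(BJ)/def2-SVP in the gas phase. I hold on to that as my reference.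

The count can start elsewhere too. The path has a minimum at its own end, and I treat that as a separate starting point. Here the computed value is a barrier of 32.7 kcal/mol above the minimum at the reactant end of the path, in electronic energy at ωB97M-V/def2-TZVP//B3LYP-D3(BJ)/def2-SVP in the gas phase.

Next comes the method. The barrier in electronic energy above the reactant at its lowest located minimum in the gas phase, always with the saddle point and the minima on both sides as optimised at B3LYP-D3(BJ)/def2-SVP, comes to 28.4 kcal/mol at B3LYP-D3(BJ)/def2-SVP, 32.3 kcal/mol at B3LYP/6-31G(d), 30.5 kcal/mol at B3LYP-D3(BJ)/def2-TZVP, 32.2 kcal/mol at M06-2X/def2-TZVP and 32.7 kcal/mol at ωB97M-V/def2-TZVP. I take each shift in turn, always against the level that made the geometries. I begin with the first comparison: going from B3LYP-D3(BJ)/def2-SVP to B3LYP/6-31G(d)//B3LYP-D3(BJ)/def2-SVP, in electronic energy in the gas phase, raises the barrier, counted from the reactant at its lowest located minimum, by 3.9 kcal/mol. I move to the second comparison: going from B3LYP-D3(BJ)/def2-SVP to B3LYP-D3(BJ)/def2-TZVP//B3LYP-D3(BJ)/def2-SVP, in electronic energy in the gas phase, raises the barrier, counted from the reactant at its lowest located minimum, by 2.1 kcal/mol. I finish the methods with the third: going from B3LYP-D3(BJ)/def2-SVP to M06-2X/def2-TZVP//B3LYP-D3(BJ)/def2-SVP, in electronic energy in the gas phase, raises the barrier, counted from the reactant at its lowest located minimum, by 3.8 kcal/mol.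

Last comes the medium. I start with one continuum: at B3LYP-D3(BJ)/def2-SVP, in electronic energy, a conductor-like polarizable continuum model of acetonitrile in place of the gas phase raises the barrier, counted from the reactant at its lowest located minimum, by 1.2 kcal/mol. I try a second: at B3LYP-D3(BJ)/def2-SVP, in electronic energy, a conductor-like polarizable continuum model of toluene in place of the gas phase moves the barrier, counted from the reactant at its lowest located minimum, by 0.7 kcal/mol: the two values count as about the same. I try a third: at B3LYP-D3(BJ)/def2-SVP, in electronic energy, the SMD (solvation model based on density) continuum model of toluene in place of the gas phase moves the barrier, counted from the reactant at its lowest located minimum, by 0.7 kcal/mol: the two values count as about the same.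

Now the end of the step. The step has a reaction energy of 11.7 kcal/mol between the minima at the two ends of the path, in electronic energy at B3LYP-D3(BJ)/def2-SVP in the gas phase. It also has a reaction energy of 11.6 kcal/mol between the minima at the two ends of the path, in electronic energy at ωB97M-V/def2-TZVP//B3LYP-D3(BJ)/def2-SVP in the gas phase.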